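`N#CC[C:9]#[N+:6][S-:1].C1CC[C:4](=[O:2])C1>>N#CC[C:9]1=[N:6][S:1][C:4]2(CCCC2)[O:2]1`

`FC(F)[C:9]#[N+:6][S-:1].C1CC[C:4](=[O:2])C1>>FC(F)[C:9]1=[N:6][S:1][C:4]2(CCCC2)[O:2]1`

Taken from left to right as drawn, the one reaction is a 1,3-dipolar cycloaddition of a nitrile sulfide to a carbonyl group and so is the other.

The single change between the two structures is one group: cyanomethyl in the cyanomethyl member, difluoromethyl in the difluoromethyl member. The left-hand side of each member holds two molecules. One is the nitrile sulfide, in which C9 is triply bonded to N6, with a positive formal charge on N6 and a negative formal charge on S1. The other is cyclopentanone, whose ring carbon C4 is doubly bonded to O2. The right-hand side of each member holds one molecule, a spiro compound with C4 as the atom shared by its two rings. The new ring is five-membered. Two bonds form, the same in both members: C9-O2 and S1-C4. O2-C4 drops to a single bond. C9-N6, triple on the left-hand side, is double on the right-hand side, and the formal charges on N6 and S1 are gone. The varied group stands on C9 on both sides, and so directly on an atom whose bonds change. In the cyanomethyl member, a methylene carbon links C9 to the cyano group. In the difluoromethyl member, the two fluorine atoms are on the carbon bonded to C9.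

Neither the level nor the medium changes: each number is a reaction energy at B3LYP-D3(BJ)/def2-SVP in the gas phase; reactants and products keep the structures optimised at B3LYP-D3(BJ)/def2-SVP, where their harmonic frequencies are computed as well; a reaction energy is, for both members, the difference between the separate, relaxed molecules of the two sides, left-hand side subtracted from right-hand side; a difference of 1.0 kcal/mol or less is too close to call; above that, the lower reaction energy is the more negative or less positive one; free energy is meant at 298.15 K, with each molecule as an ideal gas at 1 atm; where two molecules become one, the free motion of two is traded for vibration in one, and the entropy so lost puts the reaction energy in free energy above the electronic one.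

The cyanomethyl member has a reaction energy of -36.1 kcal/mol in electronic energy, the difluoromethyl member one of -35.1 kcal/mol: too close to call, the difference being 1.0 kcal/mol.

For the reaction energy in free energy the calculation returns -19.4 kcal/mol for the cyanomethyl member and -18.3 kcal/mol for the difluoromethyl member: the cyanomethyl member is lower in reaction energy by 1.1 kcal/mol.

Subtracting the cyanomethyl member's reaction energy from the difluoromethyl member's gives the energy of a formal exchange: the difluoromethyl member's reaction forwards, the cyanomethyl member's backwards.

As the kind of energy changes, the cyanomethyl member's reaction energy shifts by +16.7 kcal/mol, the difluoromethyl member's by +16.8 kcal/mol: the difference goes from +1.0 kcal/mol to +1.1 kcal/mol, a change of 0.1 kcal/mol.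

For this class the count runs over 38 pairs, which draw on 36 reactions: a reaction energy shifts by 16.7 kcal/mol in the median, a difference by 0.9 kcal/mol (sizes only); eight in ten differences change by 1.1 kcal/mol at most; for the 31 pairs that can be ranked in electronic energy, the ranking in free energy is the same in 30, reversed in none and too close to call in 1; this pair was itself counted.

Given a further pair from this class, no correction is applied: the difference in electronic energy is taken over in free energy, and eight times out of ten that misses by 1.1 kcal/mol or less; the lower member stays the lower in 30 of 31 pairs that can be ranked; for a single reaction energy the median shift is 16.7 kcal/mol, two times the difference's 0.9 kcal/mol or more; agreement between the two settings is counted; the accuracy of the harmonic treatment is a separate matter.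

This pair's own difference changes by 0.1 kcal/mol between the two settings, within the rule's 1.1 kcal/mol; no ranking can be given in electronic energy; in free energy the cyanomethyl member is the lower.

How often such an estimate holds was counted on some computed cases of the class; for further cases it may hold less often.

B3LYP-D3(BJ)/def2-SVP puts the electronic reaction energies too high: on the same geometries ωB97M-V/def2-TZVP gives -43.9 kcal/mol for the cyanomethyl member and -43.7 kcal/mol for the difluoromethyl member.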